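`C[C:6]1=[CH:3][C@H:1](c2ccc(C(F)(F)F)cc2)[O:5]1`

Look at the drawing of the reactant before you think about any energy. What do you see? A ring of four atoms: O5, C1, C3 and C6. Which groups sit on it? C6 carries a methyl group and is joined to C3 by a double bond. C1 carries one hydrogen and a phenyl ring with a trifluoromethyl group in its para position. C3 carries one hydrogen, and O5 bridges C1 and C6.

Here is the step: `C[C:6]1=[CH:3][C@H:1](c2ccc(C(F)(F)F)cc2)[O:5]1>>C[C:6](/[CH:3]=[CH:1]/c1ccc(C(F)(F)F)cc1)=[O:5]`

The step drawn here, read from left to right, is a four-electron ring opening of a 2H-oxete.

Which bonds change? Read them off the two sides. O5-C1 breaks. O5-C6 rises to a double bond, C3-C1 rises to a double bond, and C6-C3 drops to a single bond. The methyl group stays on C6, and the substituted phenyl ring stays on C1.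

The saddle point and the minima on both sides were optimised at B3LYP-D3(BJ)/def2-SVP, in the gas phase. Every other level here is a single point on those geometries. That leaves three open questions for you. How high is the barrier at the geometry's own level? What does each of the other levels give for this same saddle point? And how far does each of those numbers lie from the first?

Barriers are counted from the reactant at its lowest located minimum; unless something else is named they are given in electronic energy, in the gas phase, at B3LYP-D3(BJ)/def2-SVP.

Start where the geometry was found: the calculation gives a barrier in electronic energy above the reactant at its lowest located minimum at B3LYP-D3(BJ)/def2-SVP in the gas phase that comes to 18.7 kcal/mol. Now the single points, one at a time. The opening entry is a barrier in electronic energy above the reactant at its lowest located minimum at B3LYP-D3(BJ)/6-31G(d)//B3LYP-D3(BJ)/def2-SVP in the gas phase that comes to 17.6 kcal/mol. Next you meet a barrier in electronic energy above the reactant at its lowest located minimum at PBE0-D3(BJ)/def2-SVP//B3LYP-D3(BJ)/def2-SVP in the gas phase that comes to 22.8 kcal/mol. Beside it stands a barrier in electronic energy above the reactant at its lowest located minimum at PBE0-D3(BJ)/def2-TZVP//B3LYP-D3(BJ)/def2-SVP in the gas phase that comes to 20.9 kcal/mol. Then comes a barrier in electronic energy above the reactant at its lowest located minimum at M06-2X/def2-TZVP//B3LYP-D3(BJ)/def2-SVP in the gas phase that comes to 25.3 kcal/mol. The remaining single point yields a barrier in electronic energy above the reactant at its lowest located minimum at ωB97X-D/def2-SVP//B3LYP-D3(BJ)/def2-SVP in the gas phase that comes to 24.5 kcal/mol.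

What about the two ends of the step? Take the same order. You begin with a -31.2 kcal/mol reaction energy in electronic energy between the separate, relaxed molecules of the two sides at B3LYP-D3(BJ)/def2-SVP in the gas phase. The next entry is a -31.4 kcal/mol reaction energy in electronic energy between the separate, relaxed molecules of the two sides at B3LYP-D3(BJ)/6-31G(d)//B3LYP-D3(BJ)/def2-SVP in the gas phase. After that you read a -26.1 kcal/mol reaction energy in electronic energy between the separate, relaxed molecules of the two sides at PBE0-D3(BJ)/def2-SVP//B3LYP-D3(BJ)/def2-SVP in the gas phase. Then there is a -26.3 kcal/mol reaction energy in electronic energy between the separate, relaxed molecules of the two sides at PBE0-D3(BJ)/def2-TZVP//B3LYP-D3(BJ)/def2-SVP in the gas phase. Next stands a -26.4 kcal/mol reaction energy in electronic energy between the separate, relaxed molecules of the two sides at M06-2X/def2-TZVP//B3LYP-D3(BJ)/def2-SVP in the gas phase. The list closes with a -26.5 kcal/mol reaction energy in electronic energy between the separate, relaxed molecules of the two sides at ωB97X-D/def2-SVP//B3LYP-D3(BJ)/def2-SVP in the gas phase.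

Back to the barrier, then, and to your third question. How far does each single point lie from the geometry's own level? Take them in the same order once more. In electronic energy in the gas phase, the change from B3LYP-D3(BJ)/def2-SVP to B3LYP-D3(BJ)/6-31G(d)//B3LYP-D3(BJ)/def2-SVP lowers the barrier, counted from the reactant at its lowest located minimum, by 1.1 kcal/mol. For the next entry, in electronic energy in the gas phase, the change from B3LYP-D3(BJ)/def2-SVP to PBE0-D3(BJ)/def2-SVP//B3LYP-D3(BJ)/def2-SVP raises the barrier, counted from the reactant at its lowest located minimum, by 4.1 kcal/mol. Turning to the one beside it, in electronic energy in the gas phase, the change from B3LYP-D3(BJ)/def2-SVP to PBE0-D3(BJ)/def2-TZVP//B3LYP-D3(BJ)/def2-SVP raises the barrier, counted from the reactant at its lowest located minimum, by 2.2 kcal/mol. Then, in electronic energy in the gas phase, the change from B3LYP-D3(BJ)/def2-SVP to M06-2X/def2-TZVP//B3LYP-D3(BJ)/def2-SVP raises the barrier, counted from the reactant at its lowest located minimum, by 6.5 kcal/mol. And for the remaining single point, in electronic energy in the gas phase, the change from B3LYP-D3(BJ)/def2-SVP to ωB97X-D/def2-SVP//B3LYP-D3(BJ)/def2-SVP raises the barrier, counted from the reactant at its lowest located minimum, by 5.7 kcal/mol.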